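How high is the barrier when an aryl nitrile oxide adds across a trans alkene, and how far does that number differ from one calculation to the next?

The bonds change in a ring of five reacting atoms at the saddle point, and the reaction as drawn labels all of them: `Fc1ccc([C:8]#[N+:3][O-:7])cc1.C/[CH:1]=[CH:5]/C>>C[C@@H:1]1[C:8](c2ccc(F)cc2)=[N:3][O:7][C@H:5]1C`. Take the left-hand partner. C8 carries the benzene ring, with fluorine para to it, and C8 is triple-bonded to N3. N3 bears a formal plus charge and is singly bonded to O7, which bears a formal minus charge. The other partner is a small alkene: C1 and C5 are joined by a double bond, each carries one methyl group and one hydrogen, and the methyl groups stand trans as drawn. Both ends of that double bond carry the same groups, so either carbon can meet O7 and the connectivity of the product stays the same.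

Now walk around the product. C1 is bonded to C8, C8 to N3, N3 to O7, O7 to C5 and C5 back to C1, so a five-membered ring has closed, an isoxazoline. The formal charges are gone: the product is drawn neutral. C8 keeps the fluorinated aryl ring and now stands in a double bond to N3. C1 and C5 keep their methyl groups, and both are drawn as stereocentres. Reading the two drawings against each other, each end of the three-atom chain C8, N3, O7 picks up one alkene carbon: C8-C1 is a new bond and O7-C5 is a new bond. C1-C5 drops to a single bond, and C8-N3 drops to a double bond. The question now is the height of the saddle point on the way there.

Energies are electronic, at B3LYP-D3(BJ)/def2-SVP; the barrier is counted from the complex of the two partners; each number in a solvent rests on single points at the gas-phase geometries and is set against the gas phase; 0.5 kcal/mol or less counts as about the same. The calculation gives this step a barrier of 16.0 kcal/mol in the gas phase. The conductor-like model raises the barrier by 0.2 kcal/mol in acetonitrile and raises it by 0.1 kcal/mol in toluene: both count as about the same as in the gas phase. SMD raises the barrier by 0.4 kcal/mol in acetonitrile and raises it by 0.7 kcal/mol in toluene: the first counts as about the same as in the gas phase. Between the conductor-like model and SMD the barrier differs most for toluene: by 0.6 kcal/mol, SMD's being the higher. Charges are IAO charges. The labelled atoms are, as drawn, the nitrile oxide carbon C8, its nitrogen N3, its oxygen O7 and the two alkene carbons C1 and C5; at them C8-C1 and O7-C5 form, C1-C5 drops to a single bond and C8-N3 drops to a double bond. Signs aside, the labelled atoms bear 0.20 e less charge at the transition state than at the reactant end of the path. In every 100 steps computed alike whose labelled atoms bear over 0.10 e less charge, signs aside, at the transition state, acetonitrile in the conductor-like model lowers the barrier in 31, raises it in 33 and leaves it about the same in 36: this step belongs to the 36 with about the same barrier; in SMD acetonitrile leaves this step's barrier about the same.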